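Start with what sits around the reacting atoms in the ketone `C[SiH:7](C)[CH2:1][C:6](CC#N)=[O:2]`. Silicon, Si7, carries two methyl groups and one hydrogen, and its fourth bond goes to C1. C1 is a methylene carbon with two hydrogens, and its only other neighbours are Si7 and the carbonyl carbon C6. C6 holds O2 by a double bond. The third neighbour of C6 is a second methylene carbon, and that carbon carries the cyano group, which places the cyano group one carbon away from C6. O2 has C6 as its only neighbour. Neither molecule carries a formal charge anywhere.

The reaction as drawn is `C[SiH:7](C)[CH2:1][C:6](CC#N)=[O:2]>>C[SiH:7](C)[O:2][C:6](CC#N)=[CH2:1]`.

The step drawn here, read from left to right, is a 1,3-shift of a silyl group from carbon to oxygen.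

Follow the atoms from left to right, the way you would check a scheme in a notebook. Si7 starts on carbon and ends on oxygen. Si7-O2 forms, and Si7-C1 breaks. The two remaining changes lie in the chain that joins C1 to O2. C1-C6 rises to a double bond, and C6-O2 drops to a single bond. One bond forms, one breaks and two change their order, and all of this happens among the four atoms Si7, C1, C6 and O2.

Now read the right-hand side, `C[SiH:7](C)[O:2][C:6](CC#N)=[CH2:1]`, as a structure of its own. It is a silyl enol ether and an isomer of the ketone, with the same atoms in a new arrangement. C1 has become a methylene end, with its two hydrogens still in place. O2 now has two neighbours and links C6 to Si7. Si7 keeps its two methyl groups and its hydrogen. C6 keeps the methylene carbon with the cyano group, and that side chain looks the same on both sides of the arrow.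

Energies are electronic, at B3LYP-D3(BJ)/def2-SVP in the gas phase, counted from the minimum at the reactant end of the path; how far a bond has come means the share made of its change in Wiberg bond order between the path's two ends.

34.5 kcal/mol up to the saddle point, -9.5 kcal/mol from end to end of the path.

The saddle point in numbers: Si7-O2 2.02 Å (bond order 0.38) and Si7-C1 2.29 Å (bond order 0.37).

The 136 steps of its class, computed alike, have a median of 54% for how far the two forming and breaking bonds have come at the saddle point, and eight of ten lie between 52% and 55%; here it is 53% on the mean: this step lies at the lower edge of that span, within a point of its end.

Of these steps the half with a reaction energy of -7.9 kcal/mol or under has its saddle points at a median of 53%, the other half at 54%: within a point of each other: in this class the two halves do not part; this step is of the more downhill half.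

The 154 classes computed alike, cut in three by their median reaction energies: in the most downhill third (-108.0 kcal/mol to -35.0 kcal/mol) the classes' saddle points lie at a median of 26%, in the middle third at 39%, in the third at the uphill end (-10.0 kcal/mol to +38.3 kcal/mol) at 51%; this step's class, at -7.9 kcal/mol, is of the last third; for related steps textbooks know this direction, the more downhill the earlier the saddle point, as the Hammond postulate.

A next step of this step's class has 2 points to allow for around the class's median: eight of ten or more of its steps keep within that.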